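`C[C:10](=[O:5])[CH:4]=[C:3]=[O:6].CC[CH:1]=[O:2]>>CC[C@H:1]1[O:5][C:10](C)=[CH:4][C:3](=[O:6])[O:2]1`

`C[C:10](=[O:5])[CH:4]=[C:3]=[O:6].[CH2:1]=[O:2]>>C[C:10]1=[CH:4][C:3](=[O:6])[O:2][CH2:1][O:5]1`

Taken from left to right as drawn, the one reaction is a [4+2] cycloaddition of an alpha-oxoketene with a carbonyl compound to a 1,3-dioxin-4-one and so is the other.

The left-hand side of the ethyl member and of the hydrogen member holds one alpha-oxoketene, the same in both. Its chain runs from C10, which bears a methyl group and a double bond to O5, through C4 to C3, with double bonds between C4 and C3 and between C3 and O6. Beside it stands a carbonyl compound, with a double bond between C1 and O2. The right-hand side of each member is one molecule with a six-membered ring. Two bonds form that have no counterpart on the left-hand side: O5-C1 and C3-O2, which close that ring. O5-C10, C4-C3 and C1-O2 each drop to a single bond, and C10-C4 rises to a double bond. The one group that is changed stands on C1: the ethyl member has an ethyl group there, the hydrogen member a hydrogen atom. On the left-hand side the group is bonded to the carbonyl carbon C1; on the right-hand side it is bonded to the ring atom C1, between O5 and O2. On either side it sits directly on an atom whose bonds change.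

Gas phase and electronic energy are common to the four reaction energies; the structures of reactants and products were optimised once, at B3LYP-D3(BJ)/def2-SVP, and both levels use them; reaction energies are ranked with their signs, the more negative being the lower, and not ranked at 1.0 kcal/mol or less apart; right-hand side less left-hand side, taken between the separate, relaxed molecules of the two sides: that is either member's reaction energy.

The ethyl member has a reaction energy of -34.9 kcal/mol at M06-2X/def2-TZVP, the hydrogen member one of -38.2 kcal/mol: the hydrogen member is lower in reaction energy by 3.3 kcal/mol.

At ωB97M-V/def2-TZVP the ethyl member shows a reaction energy of -32.9 kcal/mol, the hydrogen member one of -35.5 kcal/mol, so that the hydrogen member lies 2.6 kcal/mol lower.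

The difference, the hydrogen member's reaction energy less the ethyl member's, is what a formal exchange would cost or give: the hydrogen member's reaction forwards together with the ethyl member's backwards.

As the level changes, the ethyl member's reaction energy shifts by +2.0 kcal/mol, the hydrogen member's by +2.7 kcal/mol; the difference between the two changes by 0.7 kcal/mol, from -3.3 kcal/mol to -2.6 kcal/mol.

For 824 pairs from 468 reactions of the class, a reaction energy shifts by 1.9 kcal/mol in the median, a difference by 0.3 kcal/mol (sizes only); eight in ten differences change by 0.5 kcal/mol at most; 567 pairs can be ranked at M06-2X/def2-TZVP, and at ωB97M-V/def2-TZVP the ranking is unchanged in 527, reversed in none and lost, as too close, in 40; this pair was itself counted.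

If the pair is a new one of this class, carry the difference at M06-2X/def2-TZVP over unchanged; eight times out of ten the difference at ωB97M-V/def2-TZVP lies within 0.5 kcal/mol of that; of the 567 ranked pairs the ranking survives in 527; one reaction energy alone shifts by 1.9 kcal/mol in the median, at least double the 0.3 kcal/mol of a difference; the accuracy of either level is not what these counts test.

The rule, applied to this pair, misses by 0.7 kcal/mol, outside the 0.5 kcal/mol allowed; the ranking is the same both times: the hydrogen member lies lower at M06-2X/def2-TZVP and at ωB97M-V/def2-TZVP.

How often such an estimate holds was counted on some computed cases of the class; for further cases it may hold less often.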